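A: How high is the barrier for this step?

B: Start from the drawing. `[RhH:5]<-1(<-[C-]#[O+])(<-[CH:4](=[CH2:3]1)C[C@H](C(=O)OC(C)C)CCC)(<-[P:2](C)(c1ccccc1)C)<-[C-]#[O+]>>[Rh:5]([C@@H:4]([CH3:3])C[C@H](C(=O)OC(C)C)CCC)(<-[P:2](c1ccccc1)(C)C)(<-[C-]#[O+])<-[C-]#[O+]`

A: In the starting complex Rh5 bears dimethylphenylphosphine and two carbon monoxide ligands. H5 sits on the metal as a hydride, and the alkene C3-C4 holds on side-on, with C3 as its terminal carbon and C4 carrying the chain. That chain runs through a methylene group to a stereocentre bearing an isopropyl ester and a propyl group. In the end form C4 sits on Rh5 as a secondary alkyl carbon and C3 has become a methyl group, while the phosphine and both carbon monoxide ligands stay on the metal.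

B: The change drawn is an insertion of an alkene into a rhodium-hydrogen bond that gives the branched alkyl. As drawn, C3-H5 forms, and Rh5-H5 and Rh5-C3 break. The source of both energies and geometries is OrbMol v2 (a neural network potential).

A: At the start the alkene lies across the line from Rh5 to H5, so its turn is part of the climb. What did the forecast say about this climb?

B: The forecaster saw the drawing, the type of step and a note on the start, and no number. It took the start for a filled-shell hydride and judged the turn of C3-C4 into line with Rh5-H5 to be costly, as the turn gave up part of the back-donation that the carbonyl ligands already competed for. That cost was paid within the climb, it reasoned, and the turn and the hydrogen transfer would merge into one barrier of moderate height. Placing the metal on the substituted carbon C4 put a secondary alkyl on a crowded centre beside the phosphine, and the branched chain with its ester added strain, which it thought would lift the barrier above that of the route with the metal on the terminal carbon. The spherical orbital of hydrogen, able to bond in any direction, still kept the transfer itself easy. For the end it weighed the lost alkene hold and a formal electron pair against the new carbon-hydrogen and metal-alkyl bonds, counted on square-planar relief and perhaps a weak agostic contact, and settled on a step a little uphill. It pictured the saddle as tight, with Rh5-H5 only modestly stretched and C3-H5 still long.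

A: And what did the calculation find?

B: OrbMol v2 imitates ωB97M-V/def2-TZVPD, and a small network taught at this level on like steps corrected the electronic energies. One arrangement of the ligands was computed. The zero is the starting form, in gas-phase electronic energy. This step has a barrier of 14.6 kcal/mol. The barrier is that of a single starting conformer. For the barrier the guess stood at 13.0 kcal/mol, 1.6 kcal/mol too low. The end lies 4.8 kcal/mol below the start, which leaves 19.4 kcal/mol for the reverse step. For end minus start the forecast stood at 3.0 kcal/mol, 7.8 kcal/mol too high.

A: Electronic energies include no zero-point energy, while a hydrogen moves in this step. How did the bonds move along the way?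

B: C4-C3 goes from 1.39 Å in the first minimum to 1.42 Å in the transition structure and to 1.53 Å in the second minimum. At the saddle point Rh5-C3 measures 2.26 Å, and at the saddle point Rh5-C4 measures 2.17 Å. In the first minimum Rh5-P2 is 2.35 Å, at the transition state 2.28 Å. The angle C4-Rh5-H5 is 79° at the transition state, and the angle Rh5-H5-C3 is 89° at the saddle. Rh5-H5 is 1.56 Å in the first minimum and 1.62 Å at the saddle. On Rh5-H5 in the transition state the forecaster offered 1.65 Å, which is 0.03 Å too long. C3-H5 runs from 1.61 Å at the transition state to 1.09 Å in the second minimum. The guess of 1.65 Å for C3-H5 in the transition state lay 0.04 Å too long.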